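`Fc1ccc(-c2c[c:6]([O:9][CH2:5][CH:4]=[CH2:3])[cH:11][cH:2][cH:10]2)cc1`

Read off the drawing: C6 carries the ether oxygen O9, O9 carries the allyl chain at its methylene end C5, and C11, a ring neighbour of C6, carries one hydrogen: `Fc1ccc(-c2c[c:6]([O:9][CH2:5][CH:4]=[CH2:3])[cH:11][cH:2][cH:10]2)cc1>>Fc1ccc(C2=C[C:6](=[O:9])[C@H:11]([CH2:3][CH:4]=[CH2:5])[CH:2]=[CH:10]2)cc1`. As drawn, from left to right, this step is a Claisen-type [3,3]-sigmatropic rearrangement of an allyl vinyl or allyl aryl ether, sulfide or amine. The reactant is an allyl aryl ether whose ring also bears a para-fluorophenyl group. That group stands on an unlabelled ring carbon, meta to C6 and para to C11. C2 and C10, each with one hydrogen, lead from C11 round to that carbon, and the remaining ring carbon between it and C6 is unlabelled and also has one hydrogen. In the chain, C4 has one hydrogen and is double-bonded to C3, a terminal methylene. C11-C3 forms, joining that methylene to the ring. O9-C5 breaks, and the chain leaves the oxygen. C6-O9 rises to a double bond. Along the chain, C5-C4 rises to a double bond and C4-C3 drops to a single bond. In the ring, C11-C6 drops to a single bond, C11-C2 drops to a single bond, and C2-C10 rises to a double bond. What is new in the product is a cyclohexadienone ring with a ketone at C6 and a stereocentre at C11, which bears one hydrogen and the allyl group, now attached through C3. The fluorophenyl group stays on its ring carbon. At the saddle point of the calculation, six labelled atoms, C11, C6, O9, C5, C4 and C3, form a ring in a boat shape, and the changing bonds C11-C2 and C2-C10 lie outside it. Gas phase, electronic energies, barriers from the reactant at its lowest located minimum; the geometries come from B3LYP-D3(BJ)/def2-SVP. Between M06-2X/def2-TZVP and ωB97M-V/def2-TZVP this step's barrier moves by -1.6 kcal/mol: from 46.7 kcal/mol to 45.1 kcal/mol. The 2,091 steps of its class computed alike show -1.1 kcal/mol in the median for that change, eight of ten between -1.6 kcal/mol and -0.2 kcal/mol: this step lies at the lower edge of that span. What to allow for on a next step of this class computed alike: 0.9 kcal/mol around the barrier at M06-2X/def2-TZVP with the class's median added, as in eight of ten or more of these steps. Held against this step: the sum, 45.6 kcal/mol, lies 0.5 kcal/mol from the barrier at ωB97M-V/def2-TZVP, 45.1 kcal/mol: inside the allowance.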